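`CC(C)[C:1]1=[C:6](c2ccccc2)[O:10][C:5](=[O:3])[C:2]1=[O:4]`

The isopropyl group sits on C1 and the phenyl group on C6, and these two carbons share the ring's carbon-carbon double bond. C6 also carries the ring oxygen O10, which links across to C5, while C5 and C2 are neighbouring carbonyl carbons, with O3 on C5 and O4 on C2. The ring has five atoms: C1, C2, C5, O10 and C6. The reaction as drawn is `CC(C)[C:1]1=[C:6](c2ccccc2)[O:10][C:5](=[O:3])[C:2]1=[O:4]>>CC(C)[C:1]([C:6](c1ccccc1)=[O:10])=[C:2]=[O:4].[C-:5]#[O+:3]`.

C5 is the carbon to watch. It is bonded to O10, to C2 and to O3, and the product side shows C5 and O3 leaving as carbon monoxide. To get away, C5 has to let go of both its ring neighbours, so O10-C5 and C5-C2 break in this step.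

What remains is an open chain. O10 is then bound to C6 alone, and O10-C6 rises to a double bond, giving a ketone with the phenyl group still on C6. C2 has no C5 beside it any more, C2-C1 rises to a double bond and C1-C6 drops to a single bond. C1 therefore holds the isopropyl group, the benzoyl group and a double bond to C2. C2-O4 is drawn as a double bond on both sides, and C1, C2 and O4 make up the ketene end of the product. The ketene end and the ketone end both hang on C1.

How high is the barrier to this fragmentation?

Energies are electronic, at B3LYP-D3(BJ)/def2-SVP; the barrier is counted from the minimum at the reactant end of the path; each number in a solvent rests on single points at the gas-phase geometries and is set against the gas phase; 0.5 kcal/mol or less counts as about the same.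

For the opening of the ring and the departure of carbon monoxide, the calculation finds a barrier of 34.5 kcal/mol in the gas phase.

In the conductor-like model acetonitrile raises the barrier by 2.9 kcal/mol and toluene raises it by 1.6 kcal/mol.

In SMD acetonitrile raises the barrier by 4.1 kcal/mol and toluene raises it by 2.6 kcal/mol.

The two continuum models part most for acetonitrile: SMD gives a barrier 1.2 kcal/mol higher than the conductor-like model.

By charge is meant the IAO charge.

The labelled atoms are the ring atoms C1, C2, C5, C6 and O10 and the carbonyl oxygens O3 and O4 as drawn: O10-C5 and C5-C2 break, O10-C6 and C2-C1 each rise to a double bond, C1-C6 drops to a single bond and C5-O3 rises to a triple bond.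

Signs aside, the labelled atoms bear about as much charge at the transition state as at the reactant end of the path.

In every 100 steps computed alike whose labelled atoms bear about as much charge, signs aside, at the transition state, acetonitrile in the conductor-like model lowers the barrier in 46, raises it in 18 and leaves it about the same in 36: this step belongs to the 18 with the higher barrier; in SMD acetonitrile raises this step's barrier.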